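`O=[C:5]([CH:6]=[N+:7]=[N-:3])[CH2:1]Cc1ccc(Cl)cc1`

The carbonyl carbon C5 carries an oxygen atom, the diazo carbon C6 and the methylene carbon C1, and the step is drawn as `O=[C:5]([CH:6]=[N+:7]=[N-:3])[CH2:1]Cc1ccc(Cl)cc1>>[N:3]#[N:7].O=[C:5]=[CH:6][CH2:1]Cc1ccc(Cl)cc1`.

The step drawn here, read from left to right, is a Wolff rearrangement.

The left side holds one molecule, a diazo ketone. C6 bears one hydrogen and is bonded to N7, which carries a formal positive charge; N7 is bonded in turn to the terminal atom N3, which carries a formal negative charge. C1 is joined through another methylene group to a benzene ring, and a chlorine atom stands para to that chain on the ring. The right side holds two molecules. One is dinitrogen, made up of N3 and N7, with N7-N3 drawn as a triple bond in place of the double bond of the diazo group. The other is a ketene: the oxygen atom is double-bonded to C5, C5 is double-bonded to C6, and C6 bears one hydrogen and C1. The new bond is C1-C6, formed as C1 leaves C5 and passes to its neighbour; C1-C5 breaks. C6-N7 breaks as well. C5-C6, a single bond in the diazo ketone, rises to a double bond.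

The geometries come from B3LYP-D3(BJ)/def2-SVP and stay the same at both levels; electronic energies in the gas phase are used throughout; reaction energies are differences between the separate, relaxed molecules of the two sides. This step's reaction energy reads -20.7 kcal/mol at B3LYP-D3(BJ)/def2-SVP and -26.6 kcal/mol at B3LYP-D3(BJ)/def2-TZVP, a shift of -5.9 kcal/mol. For this class (110 counted steps), shifts run from -6.4 kcal/mol to -5.3 kcal/mol in eight cases of ten, with a median of -5.9 kcal/mol; among those counted, this step lies inside that span. On a further step of the class, the reaction energy at B3LYP-D3(BJ)/def2-TZVP is estimated as the one at B3LYP-D3(BJ)/def2-SVP less 5.9 kcal/mol, give or take 0.6 kcal/mol (how far that span reaches from its median); it is the shift's spread that the margin measures: how near either level comes to the true value is another matter. On this step -20.7 kcal/mol less 5.9 kcal/mol gives -26.6 kcal/mol, which is the value computed at B3LYP-D3(BJ)/def2-TZVP to the tenth.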